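Look first at what sits where in `C/[CH:5]=[CH:6]\[CH:4]=[CH2:9].C/[N:8]=[CH:7]/c1ccncc1>>C[C@H:5]1[CH:6]=[CH:4][CH2:9][N:8](C)[C@H:7]1c1ccncc1`. On the diene, C5 carries a methyl group and C9 is a methylene end. On the other partner, N8 carries a methyl group, and C7 carries the pyridine ring and one hydrogen.

As drawn, from left to right, this step is a hetero-Diels-Alder reaction of a diene with a heterodienophile.

Which bonds change? C5-C7 forms and C9-N8 forms, so a ring of six atoms closes through C5, C6, C4, C9, N8 and C7. C6-C4 rises to a double bond, and C5-C6, C4-C9 and C7-N8 each drops to a single bond. The transition state is exo.

What should you expect before any calculation? The forecaster reasoned that no acid or metal was there to activate the imine, and it expected that lack to push the barrier up. It thought the cis methyl group would make the coiled shape of the diene cost energy, and that cost should pass into the transition state. The forecaster argued that trading pi bonds for new single bonds should release energy, and it expected the carbon-nitrogen pi bond to hold that release back. It still expected a clearly downhill step.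

Now for numbers. From here on, the setting, unless another is named: electronic energy, ωB97M-V/def2-TZVP//B3LYP-D3(BJ)/def2-SVP, the gas phase, with a barrier measured from the separated molecules. How high is the climb? The calculation gives a barrier that comes to 28.7 kcal/mol in electronic energy above the separated molecules at ωB97M-V/def2-TZVP//B3LYP-D3(BJ)/def2-SVP in the gas phase. The blind forecast of 27.0 kcal/mol for the barrier in electronic energy above the separated molecules at ωB97M-V/def2-TZVP//B3LYP-D3(BJ)/def2-SVP in the gas phase was 1.7 kcal/mol too low, which counts as a hit.

Where do you start counting, though? You have the separated molecules, and you have the complex that they form. Starting at the complex, the climb comes out as a barrier that comes to 31.9 kcal/mol in electronic energy above the complex of the two partners at ωB97M-V/def2-TZVP//B3LYP-D3(BJ)/def2-SVP in the gas phase. How far apart do the two zeros lie? Here, counted from the complex of the two partners the barrier in electronic energy at B3LYP-D3(BJ)/def2-SVP in the gas phase is 4.0 kcal/mol higher than counted from the separated molecules. The depth of the complex is no sharp number here: in a double-zeta basis close partners borrow each other's basis functions, and that lowers both the complex and the transition state by a few kcal/mol against the separated molecules.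

Now keep the geometries and change the level. The barrier in electronic energy above the separated molecules in the gas phase, always with the saddle point and the minima on both sides as optimised at B3LYP-D3(BJ)/def2-SVP, comes to 19.8 kcal/mol at B3LYP-D3(BJ)/def2-SVP, 18.1 kcal/mol at PBE0-D3(BJ)/def2-SVP, 21.2 kcal/mol at PBE0-D3(BJ)/def2-TZVP, 26.0 kcal/mol at ωB97X-D/6-311+G(d,p) and 28.7 kcal/mol at ωB97M-V/def2-TZVP. Take them one at a time against the level of the geometry. Set against B3LYP-D3(BJ)/def2-SVP, PBE0-D3(BJ)/def2-SVP//B3LYP-D3(BJ)/def2-SVP lowers the barrier, counted from the separated molecules, by 1.7 kcal/mol; both barriers are in electronic energy in the gas phase. Next, set against B3LYP-D3(BJ)/def2-SVP, PBE0-D3(BJ)/def2-TZVP//B3LYP-D3(BJ)/def2-SVP raises the barrier, counted from the separated molecules, by 1.4 kcal/mol; both barriers are in electronic energy in the gas phase. Then, set against B3LYP-D3(BJ)/def2-SVP, ωB97X-D/6-311+G(d,p)//B3LYP-D3(BJ)/def2-SVP raises the barrier, counted from the separated molecules, by 6.2 kcal/mol; both barriers are in electronic energy in the gas phase.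

And what does a solvent model do? For acetonitrile, the barrier, counted from the separated molecules, rises by 1.5 kcal/mol on the way from the gas phase into a conductor-like polarizable continuum model of acetonitrile, at B3LYP-D3(BJ)/def2-SVP, in electronic energy. You can try toluene in two ways. With the first, the barrier, counted from the separated molecules, moves by 0.8 kcal/mol on the way from the gas phase into a conductor-like polarizable continuum model of toluene, at B3LYP-D3(BJ)/def2-SVP, in electronic energy: the two values count as about the same. With the second, the barrier, counted from the separated molecules, moves by 0.9 kcal/mol on the way from the gas phase into the SMD (solvation model based on density) continuum model of toluene, at B3LYP-D3(BJ)/def2-SVP, in electronic energy: the two values count as about the same.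

Where does the step lead? The path shows a -24.6 kcal/mol reaction energy in electronic energy between the minima at the two ends of the path at B3LYP-D3(BJ)/def2-SVP in the gas phase. The step shows a -27.9 kcal/mol reaction energy in electronic energy between the minima at the two ends of the path at ωB97M-V/def2-TZVP//B3LYP-D3(BJ)/def2-SVP in the gas phase. The calculation adds a -31.1 kcal/mol reaction energy in electronic energy between the separate, relaxed molecules of the two sides at ωB97M-V/def2-TZVP//B3LYP-D3(BJ)/def2-SVP in the gas phase. The blind forecast of -28.0 kcal/mol for the reaction energy in electronic energy between the separate, relaxed molecules of the two sides at ωB97M-V/def2-TZVP//B3LYP-D3(BJ)/def2-SVP in the gas phase was 3.1 kcal/mol too high.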